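`C=C[N:7]=[N+:8]=[N-:1].C[C:6](C)=[CH:4]C1CC1`

Two new bonds have to be made in this step, N7-C6 and N1-C4: `C=C[N:7]=[N+:8]=[N-:1].C[C:6](C)=[CH:4]C1CC1>>C=C[N:7]1[N:8]=[N:1][C@H:4](C2CC2)[C:6]1(C)C`. Look at the left side with me. The azide chain runs N7, N8, N1, and N7 carries the vinyl group. C4 and C6 are the two alkene carbons: C4 bears the three-membered ring and one hydrogen, and C6 bears the two methyl groups. What gets lost? N7-N8 drops to a single bond, and C6-C4 drops to a single bond. Count around the product and you find a ring of five atoms: N7, N8, N1, C4 and C6.

The step drawn here, read from left to right, is a 1,3-dipolar cycloaddition of an azide to an alkene.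

How high is the climb, and what do you mean when you say "the barrier"? One saddle point can carry several correct numbers, so you need a convention before you quote any of them. Energies are given in electronic energy at ωB97M-V/def2-TZVP//B3LYP-D3(BJ)/def2-SVP in the gas phase and a barrier is counted from the separated molecules, unless something else is named. On that footing, the calculation gives a 21.2 kcal/mol barrier in electronic energy above the separated molecules at ωB97M-V/def2-TZVP//B3LYP-D3(BJ)/def2-SVP in the gas phase.

Now walk through the kinds of energy, one at a time. Switch on the zero-point energy and you have a 21.9 kcal/mol barrier in electronic energy with zero-point energy above the separated molecules at ωB97M-V/def2-TZVP//B3LYP-D3(BJ)/def2-SVP in the gas phase. What about enthalpy? Here the step has a 21.5 kcal/mol barrier in enthalpy above the separated molecules at ωB97M-V/def2-TZVP//B3LYP-D3(BJ)/def2-SVP in the gas phase. And free energy? You read a 34.1 kcal/mol barrier in free energy (harmonic, 1 atm) above the separated molecules at ωB97M-V/def2-TZVP//B3LYP-D3(BJ)/def2-SVP in the gas phase. Change the treatment of the low modes and the figure is a 35.1 kcal/mol barrier in free energy (low modes after Grimme, 1 atm) above the separated molecules at ωB97M-V/def2-TZVP//B3LYP-D3(BJ)/def2-SVP in the gas phase. One term remains. The standard state of a free energy for dissolved species is the reference concentration at which each species is taken to be present. On that footing you find a 32.2 kcal/mol barrier in free energy (harmonic, 1 M) above the separated molecules at ωB97M-V/def2-TZVP//B3LYP-D3(BJ)/def2-SVP in the gas phase. With both changes in place, the step has a 33.2 kcal/mol barrier in free energy (low modes after Grimme, 1 M) above the separated molecules at ωB97M-V/def2-TZVP//B3LYP-D3(BJ)/def2-SVP in the gas phase.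

Next, hold the geometries still and swap the method. The barrier in electronic energy above the separated molecules in the gas phase, always with the saddle point and the minima on both sides as optimised at B3LYP-D3(BJ)/def2-SVP, comes to 14.5 kcal/mol at B3LYP-D3(BJ)/def2-SVP, 21.9 kcal/mol at B3LYP/6-31G(d), 20.2 kcal/mol at M06-2X/6-311+G(d,p) and 21.2 kcal/mol at ωB97M-V/def2-TZVP. Two of those values you can also read as shifts. With B3LYP-D3(BJ)/def2-SVP as the reference, B3LYP/6-31G(d)//B3LYP-D3(BJ)/def2-SVP gives a barrier, counted from the separated molecules, that is 7.4 kcal/mol higher, in electronic energy in the gas phase. With B3LYP-D3(BJ)/def2-SVP as the reference, M06-2X/6-311+G(d,p)//B3LYP-D3(BJ)/def2-SVP gives a barrier, counted from the separated molecules, that is 5.7 kcal/mol higher, in electronic energy in the gas phase.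

What does a continuum medium do to the barrier? Start with the acetonitrile models: going from the gas phase to a conductor-like polarizable continuum model of acetonitrile at B3LYP-D3(BJ)/def2-SVP, in electronic energy, moves the barrier, counted from the separated molecules, by 0.5 kcal/mol: the two values count as about the same, and going from the gas phase to the SMD (solvation model based on density) continuum model of acetonitrile at B3LYP-D3(BJ)/def2-SVP, in electronic energy, moves the barrier, counted from the separated molecules, by 0.6 kcal/mol: the two values count as about the same. Toluene comes next: going from the gas phase to a conductor-like polarizable continuum model of toluene at B3LYP-D3(BJ)/def2-SVP, in electronic energy, moves the barrier, counted from the separated molecules, by 0.4 kcal/mol: the two values count as about the same, and going from the gas phase to the SMD (solvation model based on density) continuum model of toluene at B3LYP-D3(BJ)/def2-SVP, in electronic energy, moves the barrier, counted from the separated molecules, by 0.5 kcal/mol: the two values count as about the same.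

Where does the step lead? The path shows a -21.1 kcal/mol reaction energy in electronic energy between the minima at the two ends of the path at B3LYP-D3(BJ)/def2-SVP in the gas phase. The step has a -26.3 kcal/mol reaction energy in electronic energy between the minima at the two ends of the path at ωB97M-V/def2-TZVP//B3LYP-D3(BJ)/def2-SVP in the gas phase.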